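What the forecaster could see were the structures, the bonds that change, the level and the medium, and it could see no number of the calculation. The reaction as drawn is `C1CC(CCO1)C[N:1]1C[C@H](O)C[C@H]1C(=O)Nc1cc(C(C)(C)C)no1.[CH3:6][Br:7]>>CC(C)(C)c1cc(NC(=O)[C@@H]2C[C@@H](O)C[N@+:1]2(CC2CCOCC2)[CH3:6])on1.[Br-:7]`. N1 belongs to a five-membered ring that also carries a hydroxyl group, and the ring carbon bonded to N1 bears an amide group. The third substituent on N1 is a methylene group joined to a six-membered ring containing oxygen. N1-C6 forms and C6-Br7 breaks. N1 is neutral in the substrate and carries a positive charge in the product, and Br7 appears as bromide. In kind, the step is a displacement of halide from an alkyl halide by a tertiary amine.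

The forecaster reasoned that two neutral partners would become a separated charge pair. It expected that only their mutual attraction and the polar groups of the substrate would stabilize the developing charge. It thought that an electron-rich nitrogen would help. It expected the groups around N1 to raise the barrier. The forecaster pictured the amide hydrogen donating to the nitrogen lone pair in the reactants, and it expected part of that stabilization to be lost at the saddle point. It expected the neighbouring amide group to lower the nucleophilicity of N1 slightly. Bromide was expected to be a good leaving group that would keep the barrier from being extreme. It expected the free energy barrier to lie close to the electronic one. The forecaster reasoned that charge separation would be costly, so the transition state should be late enough for well-developed ion pair character. It expected C6-Br7 to be stretched far beyond its normal length. It expected N1-C6 to be fairly short but clearly longer than a finished ammonium bond. The forecaster thought that the groups around N1 would keep that distance from being shorter.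

Both geometries and energies were taken from OrbMol v2, a neural network potential. For the energies here, the measure is gas-phase free energy (low modes after Grimme, at 298 K and 1 atm), from the partners' complex, if nothing else is said. The calculation assigns this step a 35.4 kcal/mol barrier, and the blind guess of 24.0 kcal/mol for the barrier ended up 11.4 kcal/mol too low. The barrier is that of one initial conformer.

The geometry comes next. The computed saddle point shows an angle N1-C6-Br7 of 178° at the saddle. Bond orders (Wiberg) and charges were computed with GFN2-xTB. The two changing bonds at the saddle point carry a bond order of 0.41 for N1-C6 at the saddle point and a bond order of 0.53 for C6-Br7.

For the bond that forms, the product side has N1-C6 measuring 1.50 Å in the path's last minimum. Next comes an N1-C6 distance of 1.94 Å at the saddle point, and the guess of 2.03 Å for N1-C6 turned out 0.09 Å too long. For the bond that breaks, the reactant side has C6-Br7 at 1.94 Å at the reactant end of the path. Beside it stands a C6-Br7 distance of 2.49 Å at the transition state, and the forecast of 2.55 Å for C6-Br7 proved 0.06 Å too long. The potential aims to copy ωB97M-V/def2-TZVPD.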